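Student: In this hydrogen exchange between `CO` and `O=C(O)OO`, which bonds change, and how high is the barrier?

Tutor: Look at the drawn structures before anything else. In `[OH:1][CH3:7]`, C7 carries H7 and is bonded to O1, and O1 carries H1. In `OO[C:3](O)=[O:4]`, C3 is double-bonded to O4 and also bears a hydroxyl group and a hydroperoxy group. The products are `[O:1]=[CH2:7]` and `OO[CH:3](O)[OH:4]`. Comparing the two sides, H1-C3 forms and H7-O4 forms, while O1-H1 breaks and C7-H7 breaks. C7-O1 rises to a double bond, and C3-O4 drops to a single bond. The reacting atoms O1, H1, C3, O4, H7 and C7 form a ring of six atoms at the transition state.

Note which hydrogen goes where. The forecaster reasoned that the polarity of this exchange is reversed. It reasoned that a protic hydrogen must bond to an electron-poor carbon, while a hydridic or radical-like hydrogen would be taken up by oxygen. The forecaster argued that this mismatch should cost a great deal of energy, so that the barrier should be very high. The forecaster pictured O4 pulling H7 from C7 much as a carbonyl oxygen abstracts a hydrogen atom, which it thought would prepare C3 to accept H1. It therefore expected C7-H7 to be strongly stretched at the saddle point and H1-C3 to be somewhat longer than that. From these two lengths the forecaster concluded that C7-H7 would be further along than H1-C3.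

Bond orders (Wiberg, IAO basis) and IAO charges are ours, at B3LYP-D3(BJ)/def2-SVP on the geometries of the RGD1 data set. The saddle point and the energies are that set's own: electronic energies at B3LYP-D3/TZVP in the gas phase, each side as the set optimised it, each molecule on its own. The set assigned the saddle point to this reaction with a trained classifier, and it reports no path followed from it at a DFT level.

Now the picture at the saddle point. The optimised structure has H1-C3 at 1.36 Å and H7-O4 at 1.16 Å and O1-H1 at 1.19 Å and C7-H7 at 1.42 Å at the transition state. For the breaking carbon-hydrogen bond, the forecast of 1.45 Å for C7-H7 came out 0.03 Å too long, which counts as a hit. The forecast of 1.50 Å for H1-C3 came out 0.14 Å too long, which counts as a hit. The guess that H1-C3 would be longer than C7-H7 did not hold, however: it is the shorter of the two.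

How far has each bond come? On the hydrogen H7: C7-H7 has made 62% of its change in bond order, and H7-O4 has made 62% of its change in bond order. The other hydrogen, H1, gives a second pair: H1-C3 has made 44% of its change in bond order, and O1-H1 has made 43% of its change in bond order. Among the two breaking bonds, at the transition state, C7-H7 is further along than O1-H1. As to the pair C7-H7 and H1-C3, the blind forecast that C7-H7 would be further along than H1-C3 at the transition state has the numbers leaning in its favour: they put C7-H7 ahead in its change in bond order, though not by enough on every measure for a firm call. Over the whole ring, on average the four forming and breaking bonds stand at 53% of their change in bond order at the transition state, and the transition state is central.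

Only now the energies. The calculation finds a barrier above the separate reactants that comes to 70.2 kcal/mol. Regarding this height, the blind forecast of 82.0 kcal/mol for the barrier came out 11.8 kcal/mol too high. The two sides differ by a reaction energy of 19.4 kcal/mol. For the way back there is a reverse barrier above the separate products that comes to 50.8 kcal/mol. A second calculation, at the more reliable ωB97M-V/def2-TZVP//B3LYP-D3(BJ)/def2-SVP and with each molecule at its lowest located minimum, gives this step a forward barrier of 79.5 kcal/mol.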